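`O=C[CH:7]=[CH2:5].C=[CH:8][CH3:1]`

You have an aldehyde group on C7 and a methyl carbon, C1, right next to C8 in this reaction: `O=C[CH:7]=[CH2:5].C=[CH:8][CH3:1]>>C=[C:8]=[CH2:1].O=C[CH2:7][CH3:5]`. In this step two carbon-hydrogen bonds form, two carbon-hydrogen bonds break, a carbon-carbon single bond becomes a double bond and a carbon-carbon double bond becomes a single bond; the steps of its class, steps that start from two molecules, taken from a public data set and computed anew, all share this pattern of bonds between the same elements. The sorting looks at the changing bonds and at which of them share an atom, at nothing beyond in the molecules; the members hold up to 10 non-hydrogen atoms.

What are the two molecules you start from? One is propenal: C7 carries the aldehyde group and is double-bonded to C5, a methylene end. The other is propene: C8 carries H8 and a double bond to an unlabelled methylene end, and its remaining neighbour is C1, the methyl carbon, which carries H1. Which hydrogens change partners? There are two, H8 and H1, and you find both on propene as drawn. C8-H8 breaks and H8-C7 forms; C1-H1 breaks and H1-C5 forms. What happens between the carbons? C1-C8 rises to a double bond, and C7-C5 drops to a single bond. At the saddle point the reacting atoms form a ring of six atoms, in the order C7, H8, C8, C1, H1, C5. And what do you have on the right of the arrow? You have allene, in which C8 now bears two double bonds and no hydrogen, and C1 is a methylene end. You also have propanal, in which C7 now bears the former H8 beside the aldehyde group, and C5 is a methyl carbon bearing the former H1.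

One level throughout, B3LYP-D3(BJ)/def2-SVP, geometries and harmonic frequencies included; 298.15 K, ideal gases at 1 atm each; in this class two molecules meet at the saddle point; each barrier is taken from the separated molecules. From electronic to Gibbs free energy a barrier adds three changes: zero-point energy, thermal enthalpy, and entropy times minus the temperature. This step has an electronic barrier of 48.4 kcal/mol; in free energy it stands at 56.7 kcal/mol: a correction of +8.3 kcal/mol. At the saddle point the two partners travel and tumble as one body; the free motion that is lost shows in the entropy term, +12.4 kcal/mol by itself. 74 steps of the class are counted: their median correction is +8.1 kcal/mol, and four of five run from +7.2 kcal/mol to +9.0 kcal/mol; this step's correction lies inside that range. For a further step of the class: its electronic barrier plus 8.1 kcal/mol, margin 0.9 kcal/mol: enough in at least four of five counted steps. 48.4 kcal/mol plus 8.1 kcal/mol makes 56.5 kcal/mol; computed: 56.7 kcal/mol; the gap, 0.2 kcal/mol, lies inside the margin. On the same geometries the more reliable ωB97M-V/def2-TZVP gives this step an electronic barrier of 58.0 kcal/mol.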